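`C[CH:5](C#N)[C:2]#[N:8]`

Both reactions are the same job: one cyano group on a carbon that carries two of them turns itself round and ends up attached through nitrogen. In each case C5 keeps its second cyano group untouched. The C5-C2 bond breaks, the C5-N8 bond forms, and C2 stays tied to N8 throughout, so the three reacting atoms make up a ring of three at the saddle point. The methyl member is `C[CH:5](C#N)[C:2]#[N:8]>>C[C@@H:5](C#N)[N+:8]#[C-:2]`, and the hydrogen member is `N#C[CH2:5][C:2]#[N:8]>>N#C[CH2:5][N+:8]#[C-:2]`.

The one change is the group on C5, methyl in `C[CH:5](C#N)[C:2]#[N:8]` and hydrogen in `N#C[CH2:5][C:2]#[N:8]`. C5 is itself a reacting atom, the one that gives up one bond and takes on another. What does a methyl group at that spot do to the climb? Which of the two bonds at C5 feels it, and does the charge on C5 shift?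

A word on conventions comes before any energy: unless something else is named, an energy here is an electronic energy at ωB97M-V/def2-TZVP on geometries from B3LYP-D3(BJ)/def2-SVP in the gas phase, and a barrier is counted from the minimum at the reactant end of the path. For the climb, the calculation gives that going from the hydrogen member to the methyl member lowers the barrier in electronic energy above the minimum at the reactant end of the path at ωB97M-V/def2-TZVP//B3LYP-D3(BJ)/def2-SVP in the gas phase by 1.1 kcal/mol, from 59.3 kcal/mol to 58.2 kcal/mol.

Now to the two saddle points, with one note beforehand: by bond order is meant the Wiberg bond order in the IAO basis, by charge the IAO charge, at B3LYP-D3(BJ)/def2-SVP. The bond that C5 has to let go is the one to ask about at the start, and the calculation finds that the share of its change in bond order that C2-C5 has made at the transition state of the hydrogen member, 49%, is smaller than the share of its change in bond order that C5-C2 has made at the transition state of the methyl member, 55%. For the bond from C5 to nitrogen, the calculation finds that the share of its change in bond order that N8-C5 has made at the transition state of the hydrogen member, 45%, and the share of its change in bond order that C5-N8 has made at the transition state of the methyl member, 45%, are about the same. According to the calculation, the transition state is central in both members.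

Where does the charge sit? On the carbon that bears the varied group, the calculation gives that the charge on C5 at the transition state of the methyl member, -0.01 e, is more positive than that at the transition state of the hydrogen member, -0.17 e. On the reacting cyano carbon, it gives that the charge on C2 at the transition state of the hydrogen member, -0.04 e, and that at the transition state of the methyl member, -0.05 e, are about the same. Nitrogen carries -0.20 e on N8 at the transition state of the methyl member and -0.18 e on N8 at the transition state of the hydrogen member by the same calculation.

Where does the step end? The calculation gives that the reaction energy in electronic energy between the minima at the two ends of the path at ωB97M-V/def2-TZVP//B3LYP-D3(BJ)/def2-SVP in the gas phase for the hydrogen member, 21.6 kcal/mol, is higher than that for the methyl member, 19.9 kcal/mol.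

The geometry's own level gives the climb again, with a barrier of 63.0 kcal/mol in electronic energy above the minimum at the reactant end of the path at B3LYP-D3(BJ)/def2-SVP in the gas phase for the methyl member. For the other compound it gives a barrier of 64.4 kcal/mol in electronic energy above the minimum at the reactant end of the path at B3LYP-D3(BJ)/def2-SVP in the gas phase for the hydrogen member.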